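Read off the drawing: `N[C:4](=O)[CH2:3][C:9](O)=[O:8]>>N[C:4](=O)[O:8][C:9](O)=[CH2:3]` has a primary amide group on C4 and a carboxylic acid group on C9, and the methylene carbon C3 links the two. The steps of one class all share one pattern of changing bonds between the same elements; in this step a carbon-oxygen bond forms, a carbon-carbon bond breaks, a carbon-carbon single bond becomes a double bond and a carbon-oxygen double bond becomes a single bond; the members are steps that start from one molecule, taken from two public data sets and computed anew. Membership goes by the changing bonds and by which of them share an atom, not by what else the molecule bears; the largest member has 10 non-hydrogen atoms.

Note for later, atom by atom. The reactant is the monoamide of malonic acid: one open-chain molecule, three carbons in a row. C4 carries the amino group and a doubly bonded oxygen, and its third bond goes to C3. C3 carries two hydrogens and has a carbon neighbour on each side. C9 carries a hydroxyl group and is doubly bonded to O8, the carbonyl oxygen of the acid. O8 has no bond to C4 in the reactant.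

Four atoms take part: C3, C4, C9 and O8. C4-O8 forms between the amide carbon and the carbonyl oxygen of the acid, and C3-C4 breaks. C3-C9 rises to a double bond, and C9-O8 drops to a single bond. At the saddle point the reacting atoms form a ring of four atoms.

The product is a carbamate. C4 now bears O8 in place of C3, beside its amino group and its carbonyl oxygen. O8 is the bridge between C4 and C9. C3 is now a methylene end, and C9 bears it through the new double bond, with the hydroxyl group and O8 as its other two substituents.

The two barriers told here count from the minimum at the reactant end of the path; in this class one molecule passes through the saddle point; all at B3LYP-D3(BJ)/def2-SVP, geometries and harmonic frequencies too, as an ideal gas at 298.15 K and 1 atm. A free energy of activation holds more than the electronic barrier: the changes in zero-point energy and thermal enthalpy, and the entropy change times minus the temperature. This step's barrier goes from 71.6 kcal/mol in electronic energy to 69.8 kcal/mol in free energy: by -1.8 kcal/mol. In the 244 steps counted for this class the median correction is -1.8 kcal/mol, four in five from -3.2 kcal/mol to -0.4 kcal/mol; this step's correction lies inside that range. With 1.8 kcal/mol taken off, the electronic barrier met the barrier in free energy within 1.4 kcal/mol in at least four of five counted steps; the same serves for a further step of the class. Applied here the rule yields 69.8 kcal/mol, the calculation 69.8 kcal/mol; that leaves 0.0 kcal/mol, which is inside the margin.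

How often such an estimate holds was counted on some computed cases of the class; for further cases it may hold less often.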